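Look at the starting ring with me. On first seeing it, the forecaster thought that nothing in the groups should make this step easy. Here is the reactant, `C[C:9]1=[C:3](O)C[NH:2][C:5](=O)C1`, and here is what it becomes, `C[C:9]1([C:3]2(O)C[NH:2]2)C[C:5]1=O`. What can you read off the drawings alone? The reactant is a ring of six atoms in which N2 is joined to the carbonyl carbon C5, and in which C3 bears a hydroxyl group and C9 a methyl group. In the product N2-C5 is lost. N2-C3 is a new bond, and it closes a ring of three atoms. C5-C9 is a new bond too, and it closes a second small ring that keeps the carbonyl group. C3-C9 drops to a single bond. The four reacting atoms make up a ring of four at the transition state.

How did the forecaster go on from there? The forecaster reasoned that the lone pair on nitrogen is shared with the carbonyl group, so that cutting the amide bond should be costly. It reasoned that C9 could take hold of C5 only once the electrons of the double bond were pushed its way. The forecaster judged the hydroxyl group to be of slight help. The forecaster expected the two small rings of the product to make the step strongly uphill, and it inferred that the transition state should look like the product. A very high barrier was expected on those grounds. At the saddle point the new bond from nitrogen should be fairly short, and the old amide bond should be clearly stretched but not yet fully cut.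

Now to the calculation, and geometry comes before energy. Where do the three bonds stand at the saddle point? The calculation gives lengths of 1.59 Å for C5-C9 and 1.95 Å for N2-C3 and 2.07 Å for N2-C5 at the transition state. For scale, the ends of the path show N2-C5 measuring 1.36 Å at the reactant end of the path and N2-C3 measuring 1.46 Å at the product end of the path. The vibration that carries the molecule over the top appears as a single imaginary frequency of 523i cm-1.

How far has each bond changed? A word on terms: by bond order is meant the Wiberg bond order in the IAO basis, by charge the IAO charge, at B3LYP-D3(BJ)/def2-SVP. According to the calculation, C5-C9 stands at 77% of its change in bond order at the transition state, and N2-C3 stands at 48% of its change in bond order. For the amide bond, N2-C5 stands at 72% of its change in bond order. Over the set, on average the three forming and breaking bonds stand at 66% of their change in bond order. The calculation also finds that the path has a single stage.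

What about the charges on the migrating nitrogen? The calculation puts a charge of -0.33 e on N2 at the reactant end of the path, and then a charge of -0.51 e on N2 at the transition state.

Now you need energies, and a convention for them: unless something else is named, an energy here is an electronic energy at ωB97M-V/def2-TZVP on geometries from B3LYP-D3(BJ)/def2-SVP in the gas phase, and a barrier is counted from the minimum at the reactant end of the path. How high is the climb? The calculation gives a 100.6 kcal/mol barrier in electronic energy above the minimum at the reactant end of the path at ωB97M-V/def2-TZVP//B3LYP-D3(BJ)/def2-SVP in the gas phase. Across the whole step it gives a reaction energy of 63.6 kcal/mol in electronic energy between the minima at the two ends of the path at ωB97M-V/def2-TZVP//B3LYP-D3(BJ)/def2-SVP in the gas phase.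

That leaves the items one by one. On the barrier: the blind forecast of 78.0 kcal/mol for the barrier in electronic energy above the minimum at the reactant end of the path at ωB97M-V/def2-TZVP//B3LYP-D3(BJ)/def2-SVP in the gas phase came out 22.6 kcal/mol too low. On the position of the transition state: the blind forecast that the transition state would be late holds: this is a late transition state. On the new bond from nitrogen: the blind forecast of 1.85 Å for N2-C3 at the transition state came out 0.10 Å too short, which counts as a hit. On the amide bond: the forecast of 2.05 Å for N2-C5 came out 0.02 Å too short, which counts as a hit.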